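The forecaster could see the drawn step, the bonds that change and the setting of the calculation, and it could see no energy, length or bond order from that calculation. Everything it could say had to come from the structures alone. The step as drawn is `COC(=O)c1ccc(-[n:3]2[n:9][cH:8][n:7][n:4]2)cc1>>COC(=O)c1ccc([N-:3][N+:9]#[CH:8])cc1.[N:7]#[N:4]`. The step drawn here, read from left to right, is a loss of dinitrogen from a 2-substituted tetrazole to a nitrile imine.

The five-membered ring holds N3, N9, C8, N7 and N4 in that sequence, closing back from N4 to N3. N3 carries a benzene ring, and the position para to N3 on that benzene ring bears the methyl ester. Two ring bonds break, C8-N7 and N3-N4. N7 and N4 leave as dinitrogen, while N3, N9 and C8 stay behind as an open chain that keeps the aryl group on N3.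

The forecaster reasoned that the ring was aromatic and that both bonds to be cut were strong. It reasoned that the product left behind would be a reactive, charge-separated dipole. Dinitrogen was expected to pay back only part of that cost. The forecaster concluded that the climb would call for strong heating. Turning to the geometry, one would expect much of the nitrile imine character to be present at the transition state, and both breaking bonds should then be considerably stretched. The forecaster reasoned that C8 could begin its triple bond to N9 while N7 and N4 drew together, so C8-N7 should stretch beyond N3-N4. The forecaster judged that such stretching with dinitrogen still unfinished would make the transition state central.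

The ring starts out with C8-N7 measuring 1.36 Å at the reactant end of the path and N3-N4 measuring 1.33 Å. The path then crosses a saddle point with a single imaginary frequency of 476i cm-1. In that mode, of the stretching of the two breaking bonds in the imaginary mode, C8-N7 makes up 94%. The optimised structure at this point has C8-N7 measuring 1.77 Å at the transition state. The forecast of 2.10 Å for C8-N7 came out 0.33 Å too long. The nitrogen-nitrogen bond of the same structure shows N3-N4 measuring 2.28 Å. The forecast of 1.92 Å for N3-N4 came out 0.36 Å too short.

Lengths alone leave the bonding open, so bond orders and charges come next. For these quantities, the charges are IAO charges and the bond orders are of Wiberg's kind, in the IAO basis, at B3LYP-D3(BJ)/def2-SVP. The saddle point carries a C8-N7 bond order of 0.54 at the transition state and an N3-N4 bond order of 0.26. Beside them stand a C8-N9 bond order of 1.91 and an N4-N7 bond order of 2.57. For the atom that keeps the aryl group, the calculation pairs N3 with a charge of 0.15 e at the reactant end of the path with N3 with a charge of -0.18 e at the transition state. One of the two atoms leaving as dinitrogen pairs N7 with a charge of -0.19 e at the reactant end of the path with N7 with a charge of -0.02 e at the transition state.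

The question of position along the path can now be taken up. C8-N7 has made 60% of its change in bond order, and N3-N4 has made 80% of its change in bond order. The two breaking bonds have made 70% of their change in bond order on average. The blind forecast that the transition state would be central does not hold: the saddle point is late. Over the whole route, the path runs in two stages through a single transition state, with no minimum between them.

The energies remain. For all of them, energies are given in electronic energy at ωB97M-V/def2-TZVP//B3LYP-D3(BJ)/def2-SVP in the gas phase and a barrier is counted from the minimum at the reactant end of the path, unless something else is named. Between the two ends of the step the calculation arrives at a reaction energy that comes to 19.5 kcal/mol in electronic energy between the minima at the two ends of the path at ωB97M-V/def2-TZVP//B3LYP-D3(BJ)/def2-SVP in the gas phase. For the climb itself, one set of structures, the saddle point and the minima on both sides as optimised at B3LYP-D3(BJ)/def2-SVP, gives a barrier in electronic energy above the minimum at the reactant end of the path in the gas phase of 39.4 kcal/mol at B3LYP-D3(BJ)/def2-SVP, 39.5 kcal/mol at B3LYP-D3(BJ)/6-31G(d), 48.1 kcal/mol at PBE0-D3(BJ)/def2-SVP, 45.9 kcal/mol at PBE0-D3(BJ)/def2-TZVP and 47.1 kcal/mol at ωB97M-V/def2-TZVP. The blind forecast of 41.0 kcal/mol for the barrier in electronic energy above the minimum at the reactant end of the path at ωB97M-V/def2-TZVP//B3LYP-D3(BJ)/def2-SVP in the gas phase came out 6.1 kcal/mol too low.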